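Question: in `C[N-:8][N+:4]#[C:9]C(F)(F)F.COC[C:3](c1ncco1)=[O:7]>>COC[C@:3]1(c2ncco2)[N:8](C)[N:4]=[C:9](C(F)(F)F)[O:7]1`, which bonds are new on the product side, which are gone, and what stands at each reacting atom?

On the left, `C[N-:8][N+:4]#[C:9]C(F)(F)F` has a methyl group on N8, which carries the formal negative charge, and a trifluoromethyl group on C9, at the other end of the chain N8, N4, C9; N4 carries the formal positive charge and is joined to C9 by a triple bond. Its partner `COC[C:3](=[O:7])c1ncco1` is a ketone with O7 as the carbonyl oxygen; the carbonyl carbon C3 bears a methoxymethyl group and an oxazole ring, attached through the ring carbon that lies between the ring nitrogen and the ring oxygen.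

The step drawn here, read from left to right, is a 1,3-dipolar cycloaddition of a nitrile imine to a carbonyl group.

The product is `COC[C@:3]1(c2ncco2)[N:8](C)[N:4]=[C:9](C(F)(F)F)[O:7]1`. Two bonds form: C9-O7 joins the carbon end of the nitrile imine to the carbonyl oxygen, and N8-C3 joins its nitrogen end to the carbonyl carbon. No atom leaves either molecule, and no pair of bonded atoms comes apart; what is lost is one bond from each of two multiple bonds. O7-C3 drops to a single bond, and C9-N4 drops to a double bond. The new ring has five atoms, in the order C3, N8, N4, C9, O7. Both formal charges are gone from the drawing, and N8 now has three single bonds, to its methyl group, N4 and C3. C3 carries four different substituents, namely O7, N8, the methoxymethyl group and the oxazole ring, and the product is drawn with one configuration at this centre.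

A reaction energy is the difference between the separate, relaxed molecules of the two sides; all energies are electronic energies in the gas phase; one set of geometries, optimised at B3LYP-D3(BJ)/def2-SVP, serves both levels. From M06-2X/def2-TZVP to ωB97M-V/def2-TZVP this step's reaction energy goes from -52.8 kcal/mol to -55.8 kcal/mol; that is a shift of -3.0 kcal/mol. Within the class, over 80 counted steps, the median shift is -2.0 kcal/mol and eight of ten fall between -3.3 kcal/mol and -1.4 kcal/mol; this step is not among those counted; it lies inside that span. On a further step of the class, the class's rule gives that step's reaction energy at ωB97M-V/def2-TZVP as the one at M06-2X/def2-TZVP less 2.0 kcal/mol; 1.3 kcal/mol is the margin, as far as that span reaches from the median; what the margin covers is the shift's spread among the counted steps, not the error of either level; in this class the margin exceeds half of the median shift (1.3 kcal/mol against 2.0 kcal/mol): eight of ten counted steps shift the same way, by anything from -3.3 kcal/mol to -1.4 kcal/mol, so the rule gives the direction rather than the size. On this step: -52.8 kcal/mol less 2.0 kcal/mol gives -54.8 kcal/mol; the value computed at ωB97M-V/def2-TZVP is -55.8 kcal/mol; the two values lie 1.0 kcal/mol apart, inside the margin; the rule aside, 3.0 kcal/mol separates the value at M06-2X/def2-TZVP from the value at ωB97M-V/def2-TZVP.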